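Bonds to track in `CC(=O)[CH:2]=[N+:1]=[N-:6].[CH2:7]=[S:5]>>CC(=O)[C@@H:2]1[N:1]=[N:6][CH2:7][S:5]1`: C2-S5 and N6-C7 are the two to make, and nothing is drawn as breaking outright. As drawn, from left to right, this step is a 1,3-dipolar cycloaddition of a diazo compound to a thiocarbonyl group. C2-N1 drops to a single bond, and S5-C7 drops to a single bond. On the left, `CC(=O)[CH:2]=[N+:1]=[N-:6]` has an acetyl group and one hydrogen on C2, which is double-bonded to N1; N1 carries the formal plus charge and the terminal N6 the formal minus charge. Its partner `[CH2:7]=[S:5]` is a thiocarbonyl group with just two hydrogens on C7. On the right, `CC(=O)[C@@H:2]1[N:1]=[N:6][CH2:7][S:5]1` is a neutral five-membered ring running C2, N1, N6, C7, S5, with a double bond between N1 and N6. C2 now holds the acetyl group, its hydrogen, N1 and S5, and is drawn as a stereocentre with one defined configuration. C7 is a ring methylene between N6 and S5.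

One set of geometries, optimised at B3LYP-D3(BJ)/def2-SVP, serves both levels; the comparison is of electronic energies in the gas phase; each reaction energy is taken between the separate, relaxed molecules of the two sides. From B3LYP-D3(BJ)/def2-SVP to B3LYP-D3(BJ)/def2-TZVP this step's reaction energy goes from -27.1 kcal/mol to -24.4 kcal/mol: a shift of +2.7 kcal/mol. In this class, with 71 steps counted, the median shift is +3.5 kcal/mol and eight of ten fall between +2.7 kcal/mol and +4.6 kcal/mol; among those counted, this step lies at the lower end of that span. On a further step of the class, add 3.5 kcal/mol to its reaction energy at B3LYP-D3(BJ)/def2-SVP to estimate the one at B3LYP-D3(BJ)/def2-TZVP; the margin is 1.1 kcal/mol, that span's farthest reach from its median; it is the shift's spread that the margin measures: how near either level comes to the true value is another matter. For this step the rule yields -27.1 kcal/mol plus 3.5 kcal/mol, that is -23.6 kcal/mol; the value computed at B3LYP-D3(BJ)/def2-TZVP is -24.4 kcal/mol, 0.8 kcal/mol away, inside the margin.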